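`C[CH:5]=[N+:3]=[N-:4].C[C:9](C)=[N:8]C(F)(F)F`

A ring of five atoms carries this step: C5, N3, N4, N8 and C9. The reaction as drawn is `C[CH:5]=[N+:3]=[N-:4].C[C:9](C)=[N:8]C(F)(F)F>>C[C@H:5]1[N:3]=[N:4][N:8](C(F)(F)F)[C:9]1(C)C`. As drawn, from left to right, this step is a 1,3-dipolar cycloaddition of a diazo compound to an imine.

In the diazo compound, C5 bears a methyl group and a hydrogen, and N3 stands between C5 and N4. In the imine, C9 bears two methyl groups and N8 bears the trifluoromethyl group. Two bonds form, C5-C9 and N4-N8. C5-N3 drops to a single bond, and C9-N8 drops to a single bond.

How high is the climb to the saddle point at which these bonds change? From which starting point is that height taken? What becomes of the number when the same geometries meet other levels, and when a continuum medium surrounds them?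

What follows is electronic energy at ωB97M-V/def2-TZVP on geometries from B3LYP-D3(BJ)/def2-SVP in the gas phase wherever nothing else is named, with each barrier counted from the separated molecules. On that convention, the calculation arrives at a 12.3 kcal/mol barrier in electronic energy above the separated molecules at ωB97M-V/def2-TZVP//B3LYP-D3(BJ)/def2-SVP in the gas phase.

Two molecules offer a second starting point, the complex that they form at the reactant end of the path. From that minimum the saddle point stands at a 16.0 kcal/mol barrier in electronic energy above the complex of the two partners at ωB97M-V/def2-TZVP//B3LYP-D3(BJ)/def2-SVP in the gas phase. How far apart do the two zeros lie at the level of the geometries? Counted from the complex of the two partners the barrier in electronic energy at B3LYP-D3(BJ)/def2-SVP in the gas phase is 5.4 kcal/mol higher than counted from the separated molecules. One caution: in a basis of this size each partner borrows the other's basis functions once the two are close, which lowers the complex and the transition state by a few kcal/mol against the separated molecules (basis-set superposition).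

The next comparison keeps every structure in place and changes only the method behind the energy. The barrier in electronic energy above the separated molecules in the gas phase, always with the saddle point and the minima on both sides as optimised at B3LYP-D3(BJ)/def2-SVP, comes to 9.9 kcal/mol at B3LYP-D3(BJ)/def2-SVP, 13.5 kcal/mol at B3LYP-D3(BJ)/def2-TZVP, 9.2 kcal/mol at M06-2X/6-31G(d) and 12.3 kcal/mol at ωB97M-V/def2-TZVP. Taken as a shift, in electronic energy in the gas phase, the change from B3LYP-D3(BJ)/def2-SVP to B3LYP-D3(BJ)/def2-TZVP//B3LYP-D3(BJ)/def2-SVP raises the barrier, counted from the separated molecules, by 3.6 kcal/mol. In a second comparison of the same kind, in electronic energy in the gas phase, the change from B3LYP-D3(BJ)/def2-SVP to M06-2X/6-31G(d)//B3LYP-D3(BJ)/def2-SVP moves the barrier, counted from the separated molecules, by 0.7 kcal/mol, which counts as about the same.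

Continuum media come last, with three settings to go through. Going from the gas phase to the SMD (solvation model based on density) continuum model of acetonitrile at B3LYP-D3(BJ)/def2-SVP, in electronic energy, lowers the barrier, counted from the separated molecules, by 1.5 kcal/mol. Of the remaining two, going from the gas phase to a conductor-like polarizable continuum model of toluene at B3LYP-D3(BJ)/def2-SVP, in electronic energy, moves the barrier, counted from the separated molecules, by 0.5 kcal/mol, which counts as about the same, and going from the gas phase to the SMD (solvation model based on density) continuum model of toluene at B3LYP-D3(BJ)/def2-SVP, in electronic energy, moves the barrier, counted from the separated molecules, by 0.2 kcal/mol, which counts as about the same.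

The step leads to the five-membered ring `C[C@H]1N=NN(C(F)(F)F)C1(C)C`. The path ends with a reaction energy in electronic energy between the minima at the two ends of the path at B3LYP-D3(BJ)/def2-SVP in the gas phase that comes to -17.7 kcal/mol. The step has a reaction energy in electronic energy between the minima at the two ends of the path at ωB97M-V/def2-TZVP//B3LYP-D3(BJ)/def2-SVP in the gas phase that comes to -22.3 kcal/mol.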